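Let me read the step as drawn: `c1cc(ccc1)CN(CCCOc1cc2c(CCC(=O)N2)cc1)C[C:2]#[CH:6].COc1ccc([N:9]=[N+:5]=[N-:4])cc1>>O(CCCN(C[c:2]1[cH:6][n:9](-c2ccc(cc2)OC)[n:5][n:4]1)Cc1ccccc1)c1ccc2c(NC(=O)CC2)c1`.

C6-N9 has to form. C2-N4 has to form. No atom leaves either molecule, and I find nothing that splits off. C6-C2 is the triple bond of the reactant, and in the product C6 and C2 are ring atoms. N9, N5 and N4 make up the azide chain, with a positive formal charge on N5 and a negative one on N4. In kind, the step is a cycloaddition of an azide to a terminal alkyne that gives the 1,4-triazole.

Now the neighbours of the reacting atoms. C6 carries one hydrogen. C2 carries a methylene group, joined to a tertiary amine nitrogen. That nitrogen also bears a benzyl group and a three-carbon chain. The chain ends at an ether oxygen on a benzene ring, and that ring is fused to a six-membered cyclic amide. I call this whole molecule the substrate. N9 is bonded to a benzene ring with a methoxy group in the para position. I call that molecule the anisyl azide. The product holds a new five-membered ring of three nitrogens and two carbons.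

That gives me my questions. C6-N9 or C2-N4: which is the shorter at the saddle point? How much bonding do these contacts carry there? How much of the triple bond and of the azide chain remains? Which partner gives electrons? How large is the barrier, and where does the step finish? Behind both energies and geometries stands OrbMol v2, a neural network potential. The potential imitates ωB97M-V with def2-TZVPD. Geometries and energies both carry a correction from a small network taught on like steps at the potential's target DFT level.

I take the lengths now. C6-N9 at the saddle, 2.16 Å, and C2-N4, 2.14 Å, are about the same. For comparison, I note C6-N9 at 1.35 Å at the path's end and C2-N4 measuring 1.36 Å at the product end.

Next comes the bonding, and I need the convention for it: charges and Wiberg bond orders were computed with GFN2-xTB. The new contacts carry a bond order of 0.24 for C6-N9 at the saddle point and a bond order of 0.27 for C2-N4. What about the triple bond? The calculation finds a bond order of 2.58 for C6-C2. On the azide chain I find a bond order of 1.44 for N9-N5 and a bond order of 2.06 for N5-N4.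

Which partner gives electrons? The substrate has given up electron density at the transition state, and the anisyl azide has taken up electron density at the transition state.

Now I need energies, and here is their convention: values are gas-phase electronic energy, counted from the separate molecules.

How high is it, then? The calculation puts a 15.2 kcal/mol barrier on this step. The barrier comes from one initial conformer.

Where does the step finish? The balance between the two sides is a -79.5 kcal/mol reaction energy between the isolated, relaxed molecules of the two sides.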